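In `COc1cccc([C:7]([CH:5]=[CH2:9])=[N+:1]=[N-:2])c1>>COc1cccc([C:7]2=[CH:5][CH2:9][N:2]=[N:1]2)c1` the one bond to be made is C9-N2; none is broken outright, and what gives way is a pair of double bonds, C9-C5 and C7-N1, each of which drops to a single bond. As drawn, from left to right, this step is a 1,5-electrocyclisation of a vinyldiazo compound to a 3H-pyrazole. The reactant is an open-chain diazo compound. C7 carries the diazo unit, with N1 attached to it and N2 at the terminus, and it also carries C5, which is doubly bonded to the terminal methylene carbon C9. As drawn, N1 bears a formal positive charge and N2 a formal negative charge. The third substituent on C7 is a phenyl ring whose methoxy group stands meta to the point of attachment. C5 carries one hydrogen, C9 carries two, and N2 carries none. The product carries no formal charge on any atom, and it contains a five-membered ring. In that ring C9 is a methylene carbon bonded to both C5 and N2, and C5-C7 rises to a double bond. N1 and N2 are joined by a double bond, with N1 bonded to C7, which bears the methoxyphenyl ring. Both levels are run on one set of geometries, from B3LYP-D3(BJ)/def2-SVP; reaction energies are differences between the reactant and the product, each at its lowest located minimum; the energies are electronic, in the gas phase. The reaction energy of this step is -9.1 kcal/mol at B3LYP-D3(BJ)/def2-SVP, -15.6 kcal/mol at ωB97M-V/def2-TZVP: the reaction energy shifts by -6.5 kcal/mol. Among the 97 steps counted for this class, the same change of level shifts the reaction energy by -6.7 kcal/mol in the median, by -7.8 kcal/mol to -5.7 kcal/mol in eight of ten; this step is among those counted and lies inside that span. For a further step in this class, the estimate of the reaction energy at ωB97M-V/def2-TZVP is the value at B3LYP-D3(BJ)/def2-SVP less 6.7 kcal/mol; the margin is 1.1 kcal/mol (how far the span above reaches from its median); such a margin covers the move from one level to the other and says nothing of the error left at the second. On this step: -9.1 kcal/mol less 6.7 kcal/mol gives -15.8 kcal/mol, where ωB97M-V/def2-TZVP gives -15.6 kcal/mol, a gap of 0.2 kcal/mol, inside the margin.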